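The methoxymethyl member: `O=[C:2]=[CH2:8].COC[C:9]#[CH:5]>>COC[C:9]1=[CH:5][C:2](=O)[CH2:8]1`. The difluoromethyl member: `O=[C:2]=[CH2:8].FC(F)[C:9]#[CH:5]>>O=[C:2]1[CH2:8][C:9](C(F)F)=[CH:5]1`. Taken from left to right as drawn, each of the two reactions is a [2+2] cycloaddition of a ketene with an alkyne to a cyclobutenone.

Same in both: the left-hand side holds the ketene, with C2 as its carbonyl carbon and C8 as its methylene end, and a terminal alkyne, with C5 carrying the hydrogen and C9 carrying the group. The right-hand side holds one molecule, a cyclobutenone with a four-membered ring. Two bonds are new on that side: C8-C9 and C2-C5. C8-C2, double in the ketene, drops to a single bond. C5-C9, triple in the alkyne, is the ring's double bond on the right. The one group that differs is the substituent on C9: methoxymethyl in the methoxymethyl member, difluoromethyl in the difluoromethyl member. On both sides it sits directly on C9, an atom whose bonds change, and on the right C9 is the ring carbon bonded to C8 and C5.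

Lower means further towards the negative; at 1.0 kcal/mol or less apart, two reaction energies are too close to call; for both members the reaction energy is taken between the separate, relaxed molecules of the two sides, right-hand side less left-hand side; the structures of reactants and products were optimised once, at B3LYP-D3(BJ)/def2-SVP, and their harmonic frequencies come from that level too; the four reaction energies are computed at B3LYP-D3(BJ)/def2-SVP for the gas phase; in the free energies the temperature is 298.15 K and each molecule is an ideal gas at 1 atm; both reactions join two molecules into one; the entropy lost with the free motion of two molecules enters only the free energy, with a plus sign. The methoxymethyl member has a reaction energy of -43.4 kcal/mol in electronic energy, the difluoromethyl member one of -44.4 kcal/mol, 1.0 kcal/mol from each other: no lower member is named. The reaction energies in free energy are -26.6 kcal/mol (the methoxymethyl member) and -27.7 kcal/mol (the difluoromethyl member), so that the difluoromethyl member lies 1.1 kcal/mol lower. Run the difluoromethyl member's reaction forwards and the methoxymethyl member's backwards, on paper: the energy of that exchange is the difluoromethyl member's reaction energy less the methoxymethyl member's. On going from electronic energy to free energy the reaction energy of the methoxymethyl member shifts by +16.8 kcal/mol, the one of the difluoromethyl member by +16.7 kcal/mol; the difference was -1.0 kcal/mol and becomes -1.1 kcal/mol: a change of 0.1 kcal/mol. In this class, where 63 pairs of 55 reactions are counted, a pair's difference changes by a median of 0.6 kcal/mol, against 15.6 kcal/mol for a reaction energy alone, both as sizes; in eight pairs out of ten the change is 1.5 kcal/mol or less; ranking is possible in electronic energy for 57 pairs: in free energy the ranking comes out the same in 54, opposite in none, too close to call in 3; this pair is one of the pairs counted for the class. Given a further pair from this class, estimate the difference in free energy by the one in electronic energy; eight times out of ten the two lie within 1.5 kcal/mol; the lower member stays the lower in 54 of 57 pairs that can be ranked; a difference changes by 0.6 kcal/mol in the median, a reaction energy on its own shifts by 15.6 kcal/mol: at least twice as much; the accuracy of the harmonic treatment is not what these counts test. In this pair the difference changes by 0.1 kcal/mol, within the rule's 1.5 kcal/mol; no ranking can be given in electronic energy; in free energy the difluoromethyl member is the lower.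

How often such an estimate holds was counted on some computed cases of the class; for further cases it may hold less often.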